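What does the barrier of this step come to in two kinds of calculation, and what do I allow for on the next one of its class?

Start with what sits at the reacting atoms in the reaction as drawn: `[CH:1]#[N+:2][CH2-:6].CN(C)/[CH:3]=[CH:9]/C#N>>CN(C)[C@H:3]1[CH:1]=[N:2][CH2:6][C@@H:9]1C#N`. The step drawn here, read from left to right, is a 1,3-dipolar cycloaddition of a nitrile ylide to an alkene.

Take the left-hand molecule first. It is a chain of three atoms, C1, N2 and C6, and hydrogen is the one substituent it carries. C1, at one end, bears one hydrogen and is joined to N2 by a triple bond. N2 stands in the middle with a formal positive charge and bears no hydrogen. C6, at the other end, is a methylene carbon with the formal negative charge. The two ends of this chain are the atoms that react.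

The partner is an alkene with its double bond between C3 and C9. C3 bears one hydrogen and a dimethylamino group, attached through the nitrogen of that group. C9 bears one hydrogen and a cyano group, attached through the carbon of that group. The two groups are drawn trans across the double bond.

Now the changes. Two bonds form: C1-C3 joins the triply bonded end of the chain to the carbon with the dimethylamino group, and C6-C9 joins the methylene end to the carbon with the cyano group. C3-C9 drops to a single bond.

What is new in the product is a neutral ring of five atoms: C1, N2, C6, C9 and C3. C1 has a double bond to N2, and C3 and C9 are drawn as stereocentres, each with its hydrogen and its group.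

Geometries from B3LYP-D3(BJ)/def2-SVP; on them electronic energies in the gas phase, barriers from the separated molecules. -7.9 kcal/mol: by so much this step's barrier moves from B3LYP/def2-SVP, 14.0 kcal/mol, to B3LYP-D3(BJ)/def2-SVP, 6.1 kcal/mol. In its class, 102 steps computed alike, the same change comes to -7.1 kcal/mol in the median and to between -8.1 kcal/mol and -6.3 kcal/mol in eight of ten: this step lies inside that span. The barrier at B3LYP/def2-SVP with the class's median added came within 1.0 kcal/mol of the barrier at B3LYP-D3(BJ)/def2-SVP in eight of ten or more of these steps: allow for as much on a next step of the class. Held against this step: the sum, 6.9 kcal/mol, lies 0.8 kcal/mol from the barrier at B3LYP-D3(BJ)/def2-SVP, 6.1 kcal/mol: inside the allowance.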